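In `c1coc(/[CH:8]=[CH:1]/[CH:6]=[CH2:9])c1.COC(=O)C[CH:7]=[O:4]>>COC(=O)C[C@H:7]1[CH2:9][CH:6]=[CH:1][C@@H:8](c2ccco2)[O:4]1`, a furan ring stands on C8, one end of the chain C8, C1, C6, C9, and the other end, C9, is a methylene end. On the second molecule, C7 bears the aldehyde oxygen O4 and a methylene joined to an ester group. As drawn, from left to right, this step is a hetero-Diels-Alder reaction of a diene with a heterodienophile.

Which bonds change? C9-C7 forms, C8-O4 forms, and a ring of six atoms closes. C7-O4 drops to a single bond, C9-C6 drops to a single bond, C1-C8 drops to a single bond, and C6-C1 rises to a double bond.

How high should the climb be? The forecaster reasoned that the methylene between ester group and aldehyde would leave the carbonyl group essentially unactivated. The forecaster expected this aldehyde to face a higher barrier than an all-carbon partner would.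

How much energy should the step release? The forecaster reasoned that trading two pi bonds for two sigma bonds would release energy. It expected a smaller release than in an all-carbon case, with a strong carbon-oxygen pi bond given up and the conjugation of the furan ring with the diene lost.

What does the calculation say of the barrier? Unless something else is named, barriers are counted from the separated molecules and given in electronic energy, in the gas phase, at ωB97M-V/def2-TZVP//B3LYP-D3(BJ)/def2-SVP. The calculation finds a barrier of 21.3 kcal/mol above the separated molecules, in electronic energy at ωB97M-V/def2-TZVP//B3LYP-D3(BJ)/def2-SVP in the gas phase for the endo transition state, in which the reacting atoms form a ring of six atoms. The blind forecast of 26.0 kcal/mol for the barrier in electronic energy above the separated molecules at ωB97M-V/def2-TZVP//B3LYP-D3(BJ)/def2-SVP in the gas phase was 4.7 kcal/mol too high.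

Does the number depend on the starting point? The two partners also form a complex, and that minimum is a zero of its own. The same saddle point also has a barrier of 24.5 kcal/mol above the complex of the two partners, in electronic energy at ωB97M-V/def2-TZVP//B3LYP-D3(BJ)/def2-SVP in the gas phase.

How far apart do the two zeros lie on the geometries' own level? Counted from the complex of the two partners the barrier in electronic energy at B3LYP-D3(BJ)/def2-SVP in the gas phase is 5.1 kcal/mol higher than counted from the separated molecules. One caution: in a basis of this size each partner borrows the other's basis functions once the two are close, which lowers the complex and the transition state by a few kcal/mol against the separated molecules (basis-set superposition).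

What do other levels give on the same geometries? The barrier in electronic energy above the separated molecules in the gas phase, always with the saddle point and the minima on both sides as optimised at B3LYP-D3(BJ)/def2-SVP, comes to 15.8 kcal/mol at B3LYP-D3(BJ)/def2-SVP, 14.7 kcal/mol at B3LYP-D3(BJ)/6-31G(d), 19.5 kcal/mol at B3LYP-D3(BJ)/def2-TZVP, 14.0 kcal/mol at PBE0-D3(BJ)/def2-SVP and 21.3 kcal/mol at ωB97M-V/def2-TZVP. For a change of basis set, going from B3LYP-D3(BJ)/def2-SVP to B3LYP-D3(BJ)/6-31G(d)//B3LYP-D3(BJ)/def2-SVP, in electronic energy in the gas phase, lowers the barrier, counted from the separated molecules, by 1.1 kcal/mol, and going from B3LYP-D3(BJ)/def2-SVP to B3LYP-D3(BJ)/def2-TZVP//B3LYP-D3(BJ)/def2-SVP, in electronic energy in the gas phase, raises the barrier, counted from the separated molecules, by 3.7 kcal/mol. For a change of functional, going from B3LYP-D3(BJ)/def2-SVP to PBE0-D3(BJ)/def2-SVP//B3LYP-D3(BJ)/def2-SVP, in electronic energy in the gas phase, lowers the barrier, counted from the separated molecules, by 1.8 kcal/mol.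

Where does the step lead? The path has a -19.4 kcal/mol reaction energy between the minima at the two ends of the path, in electronic energy at ωB97M-V/def2-TZVP//B3LYP-D3(BJ)/def2-SVP in the gas phase. The same path carries a -14.7 kcal/mol reaction energy between the minima at the two ends of the path, in electronic energy at B3LYP-D3(BJ)/def2-SVP in the gas phase. The two sides show a -23.1 kcal/mol reaction energy between the separate, relaxed molecules of the two sides, in electronic energy at ωB97M-V/def2-TZVP//B3LYP-D3(BJ)/def2-SVP in the gas phase. The blind forecast of -17.0 kcal/mol for the reaction energy in electronic energy between the separate, relaxed molecules of the two sides at ωB97M-V/def2-TZVP//B3LYP-D3(BJ)/def2-SVP in the gas phase was 6.1 kcal/mol too high.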